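`O=c1o[cH:2][cH:7][cH:5][cH:8]1.C1CC1[CH:4]=[CH2:9]>>O=C1O[C@@H:2]2[CH:7]=[CH:5][C@H:8]1[C@@H:4](C1CC1)[CH2:9]2`

`O=c1o[cH:2][cH:7][cH:5][cH:8]1.COB(OC)[CH:4]=[CH2:9]>>COB(OC)[C@H:4]1[C@@H:8]2C(=O)O[C@@H:2]([CH:7]=[CH:5]2)[CH2:9]1`

As drawn, from left to right, either reaction is a Diels-Alder reaction of a 2-pyrone with an alkene.

Both members start from one and the same pyrone, a six-membered ring of five carbons and one oxygen that carries a carbonyl group on the carbon next to that oxygen. Its diene runs from C2, the carbon bonded to the ring oxygen, through C7 and C5 to C8, the carbon bonded to the carbonyl carbon. Each partner is a monosubstituted alkene with the double bond C4-C9, where C9 is an unsubstituted methylene end. In both reactions C8-C4 and C2-C9 form, and no bond breaks. C4-C9 drops to a single bond, as do C7-C2 and C8-C5, while C5-C7 rises to a double bond. The one group that is changed sits on C4, an atom that gains a bond. In the cyclopropyl member it is a three-membered carbon ring, attached through one of its carbons. In the dimethoxyboryl member it is a boron atom bearing two methoxy groups, attached directly to C4. Each product is a bridged bicyclic lactone: C2 and C8 are the bridgeheads, joined by the lactone's oxygen and carbonyl carbon, by C7 and C5, and by C9 and C4.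

Either member's barrier starts from the separated molecules; the geometries come from B3LYP-D3(BJ)/def2-SVP for both levels; the numbers compared are electronic energies in the gas phase; at 1.0 kcal/mol or less a gap counts as too close to call. The cyclopropyl member's barrier stands at 16.4 kcal/mol and the dimethoxyboryl member's at 10.0 kcal/mol at B3LYP-D3(BJ)/def2-SVP, a gap of 6.4 kcal/mol with the dimethoxyboryl member as the lower. The cyclopropyl member comes to a barrier of 19.9 kcal/mol at B3LYP-D3(BJ)/def2-TZVP, the dimethoxyboryl member to one of 14.3 kcal/mol; between the two lies a gap of 5.6 kcal/mol, the dimethoxyboryl member being the lower. Going from B3LYP-D3(BJ)/def2-SVP to B3LYP-D3(BJ)/def2-TZVP, the barrier of the cyclopropyl member moves by +3.5 kcal/mol, that of the dimethoxyboryl member by +4.3 kcal/mol; the gap between the two, counted as the dimethoxyboryl member's barrier less the cyclopropyl member's, changes from -6.4 kcal/mol to -5.6 kcal/mol, by 0.8 kcal/mol. Among 178 counted pairs that 125 reactions of the class form, a gap moves by 0.4 kcal/mol in the median where a barrier moves by 4.0 kcal/mol (sizes alone), and by 0.9 kcal/mol or less in eight pairs of ten; 128 of the pairs have a gap that is called at B3LYP-D3(BJ)/def2-SVP: at B3LYP-D3(BJ)/def2-TZVP the order is kept in 116 of these, turned round in 1 and too close to call in 11; this pair is one of those counted. Turning to a further pair of the class, carry the gap over from B3LYP-D3(BJ)/def2-SVP to B3LYP-D3(BJ)/def2-TZVP unchanged and allow 0.9 kcal/mol, which covers eight cases of ten; a single barrier is another matter: its median move, 4.0 kcal/mol, is at least twice the gap's, 0.4 kcal/mol; what is counted is what the change of level does to a pair's gap, not the error of either level. Here the gap moves by 0.8 kcal/mol, which is within the allowance of 0.9 kcal/mol; and the order stands: the lower barrier is the dimethoxyboryl member's at B3LYP-D3(BJ)/def2-SVP and at B3LYP-D3(BJ)/def2-TZVP.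

How often such an estimate holds was counted on some computed cases of the class; for further cases it may hold less often.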